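Read as drawn, `C[CH2:8][S:6][S@@:7](C)=[O:5]>>C[CH:8]=[S:6].C[S:7][OH:5]` has a methyl group on C8 and a methyl group on S7. The step drawn here, read from left to right, is a syn elimination of a thiosulfinate over five centres, giving a thiocarbonyl compound and a sulfenic acid. The left side is one molecule, the thiosulfinate `C[CH2:8][S:6][S@@:7](C)=[O:5]`: C8 bears H8 and one further hydrogen and is bonded to S6, S6 is bonded to S7, and S7, a stereocentre as drawn, carries O5 as a doubly bonded oxygen. The right side holds two molecules. One is the thiocarbonyl compound `C[CH:8]=[S:6]`, in which C8 bears one hydrogen beside its methyl group. The other is the sulfenic acid `C[S:7][OH:5]`, where S7 is no longer a stereocentre. The new bond is H8-O5. H8-C8 and S6-S7 break. C8-S6 rises to a double bond and S7-O5 drops to a single bond. At the transition state, H8, C8, S6, S7 and O5 form a ring of five atoms. Both levels are run on one set of geometries, from B3LYP-D3(BJ)/def2-SVP; all energies are electronic energies in the gas phase; a reaction energy is the difference between the separate, relaxed molecules of the two sides. The reaction energy of this step is 9.3 kcal/mol at B3LYP/def2-SVP, 15.4 kcal/mol at B3LYP-D3(BJ)/def2-SVP: the reaction energy shifts by +6.1 kcal/mol. For this class (83 counted steps), shifts run from +6.1 kcal/mol to +8.6 kcal/mol in eight cases of ten, with a median of +7.3 kcal/mol; among those counted, this step lies at the lower end of that span. As to a further step of the class, add 7.3 kcal/mol to its reaction energy at B3LYP/def2-SVP to estimate the one at B3LYP-D3(BJ)/def2-SVP, with a margin of 1.3 kcal/mol (how far the span above reaches from its median); such a margin covers the move from one level to the other and says nothing of the error left at the second. For this step the rule yields 9.3 kcal/mol plus 7.3 kcal/mol, that is 16.6 kcal/mol; the calculation at B3LYP-D3(BJ)/def2-SVP has 15.4 kcal/mol; 1.2 kcal/mol apart, inside the margin.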